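In the reaction as drawn, `CC[CH2:7]/[C:1](C)=[CH:4]\[CH:3]=[CH:6]/[CH:8]=[CH2:11]>>CC/[CH:7]=[C:1](C)/[CH:4]=[CH:3]\[CH:6]=[CH:8]/[CH3:11]`, C7 bears an ethyl group, H7 and one further hydrogen, and its neighbour C1 bears a methyl group. As drawn, from left to right, this step is a [1,7]-sigmatropic hydrogen shift.

The reactant is an open-chain hydrocarbon of ten carbons and holds no ring or formal charge. Its three double bonds are C1-C4, C3-C6 and C8-C11, joined through the single bonds C4-C3 and C6-C8, so they alternate along one unbranched run of six carbons. C1 stands at one end of that run and carries no hydrogen. C4, C3, C6 and C8 each bear one hydrogen and no substituent, and C11 is a methylene end. C7 lies outside the run, attached to C1 by a single bond. The two carbons that exchange H7, C7 and C11, are the ends of a chain of seven carbons: C7, C1, C4, C3, C6, C8, C11.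

One bond breaks and one forms: H7-C7 breaks, and H7-C11 is the new bond. Each of C1-C4, C3-C6 and C8-C11 drops to a single bond. Each of C7-C1, C4-C3 and C6-C8 rises to a double bond. The bonds within the ethyl group and the methyl group on C1 stay as drawn. In the product, again an open-chain triene, C7 bears the ethyl group and one hydrogen, and C11 is now the carbon of a methyl group on C8.

Both barriers are electronic energies in the gas phase, counted from the reactant at its lowest located minimum, on geometries from B3LYP-D3(BJ)/def2-SVP. Between B3LYP/def2-SVP and B3LYP-D3(BJ)/def2-SVP this step's barrier moves by -3.2 kcal/mol: from 25.5 kcal/mol to 22.3 kcal/mol. Its class, 210 steps computed alike, has a median of -2.5 kcal/mol for that change, with eight of ten from -4.8 kcal/mol to -1.0 kcal/mol: this step lies inside that span. What to allow for on a next step of this class computed alike: 2.3 kcal/mol around the barrier at B3LYP/def2-SVP with the class's median added, as in eight of ten or more of these steps. This step's own sum, 23.0 kcal/mol, misses its barrier at B3LYP-D3(BJ)/def2-SVP by 0.7 kcal/mol: within the allowance; without the median added the miss is 3.2 kcal/mol; this step is itself among the 210 steps counted.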